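Which bonds have to be made and broken in `C[C:4](=[CH2:8])[CH-:6][N+:1]#[C:9]c1ccccc1F>>C[C:4]1=[CH:6][N:1]=[C:9](c2ccccc2F)[CH2:8]1`, and where does this step stand within its class?

As drawn, from left to right, this step is a 1,5-electrocyclisation of a C-vinyl nitrile ylide.

The one bond to be made is C9-C8, a new bond between the carbon that bears the aryl group and the methylene carbon. No bonded pair of atoms comes apart, and the remaining drawn changes are changes of multiplicity. C4-C8, the double bond of the vinyl unit, drops to a single bond. C6-C4 rises to a double bond. C9-N1 is drawn triple in the reactant and double in the product.

The reactant is an open chain in which C8 is joined to C4, C4 to C6, C6 to N1 and N1 to C9, with a formal negative charge on C6 and a formal positive charge on N1. The product carries no formal charge: it is a five-membered ring of N1 and four carbons, closed by the new bond. C9 bears a phenyl ring with a fluorine on the carbon next to the point of attachment. C4 bears a methyl group, C6 one hydrogen and C8 two hydrogens.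

Each reaction energy is taken between the reactant and the product, each at its lowest located minimum; the energies are electronic, in the gas phase; both levels are run on one set of geometries, from B3LYP-D3(BJ)/def2-SVP. This step's reaction energy reads -43.0 kcal/mol at B3LYP-D3(BJ)/def2-SVP and -50.7 kcal/mol at ωB97M-V/def2-TZVP: the reaction energy shifts by -7.7 kcal/mol. Within the class, over 99 counted steps, the median shift is -8.9 kcal/mol and eight of ten fall between -9.8 kcal/mol and -7.5 kcal/mol; this step is among those counted and lies inside that span. As to a further step of the class, the class's rule gives that step's reaction energy at ωB97M-V/def2-TZVP as the one at B3LYP-D3(BJ)/def2-SVP less 8.9 kcal/mol, usually to within 1.4 kcal/mol, as far as that span reaches from the median; such a margin covers the move from one level to the other and says nothing of the error left at the second. Worked on this step, -43.0 kcal/mol less 8.9 kcal/mol makes -51.9 kcal/mol, where ωB97M-V/def2-TZVP gives -50.7 kcal/mol; the difference, 1.2 kcal/mol, is inside the margin.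

How often such an estimate holds was counted on some computed cases of the class; for further cases it may hold less often.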